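In `N#C[C:2]#[N+:8][O-:1]` a cyano group sits on C2, which is triply bonded to N8, and N8 carries O1. In `COC(=O)[CH:4]=[C:3](C)C` C4 bears the ester group and one hydrogen, while C3, its partner in the double bond, bears two methyl groups. The step as drawn is `N#C[C:2]#[N+:8][O-:1].COC(=O)[CH:4]=[C:3](C)C>>COC(=O)[C@@H:4]1[C:2](C#N)=[N:8][O:1][C:3]1(C)C`.

As drawn, from left to right, this step is a 1,3-dipolar cycloaddition of a nitrile oxide to an alkene.

Which bonds change? Two bonds form, C2-C4 and O1-C3, while C4-C3 drops to a single bond and C2-N8 drops to a double bond. The new ring of the product holds five atoms: C2, N8, O1, C3 and C4.

How high should the barrier be? The forecaster reasoned that an ester-bearing alkene would prefer the reverse pairing of the ends. It judged that the two methyl groups would take the slimmer oxygen end as a compromise. The forecaster argued that the cyano group and the ester group would leave both partners electron-poor and weaken the frontier-orbital match. A trisubstituted alkene should add to the cost, and that should put the barrier above that of a simple terminal alkene.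

How much energy should come out? The forecaster reasoned that trading two pi bonds for two sigma bonds would be strongly downhill. It expected the lost conjugation between ester and alkene to offset part of this. The cyano group, conjugated with the new carbon-nitrogen double bond, should help the product.

Now the calculation. Energies are given in electronic energy at ωB97M-V/def2-TZVP//B3LYP-D3(BJ)/def2-SVP in the gas phase, unless something else is named, and a barrier is counted from the separated molecules. The saddle point stands at a barrier of 11.7 kcal/mol in electronic energy above the separated molecules at ωB97M-V/def2-TZVP//B3LYP-D3(BJ)/def2-SVP in the gas phase. The blind forecast of 15.5 kcal/mol for the barrier in electronic energy above the separated molecules at ωB97M-V/def2-TZVP//B3LYP-D3(BJ)/def2-SVP in the gas phase was 3.8 kcal/mol too high.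

How much does this number depend on the method? With the saddle point and the minima on both sides kept as optimised at B3LYP-D3(BJ)/def2-SVP, the barrier in electronic energy above the separated molecules in the gas phase comes to 8.2 kcal/mol at B3LYP-D3(BJ)/def2-SVP, 10.7 kcal/mol at B3LYP-D3(BJ)/def2-TZVP, 11.1 kcal/mol at PBE0-D3(BJ)/def2-TZVP, 12.8 kcal/mol at ωB97X-D/6-311+G(d,p) and 11.7 kcal/mol at ωB97M-V/def2-TZVP. Take the level on which the geometries were optimised as the reference. Going from B3LYP-D3(BJ)/def2-SVP to B3LYP-D3(BJ)/def2-TZVP//B3LYP-D3(BJ)/def2-SVP, in electronic energy in the gas phase, raises the barrier, counted from the separated molecules, by 2.6 kcal/mol. Likewise, going from B3LYP-D3(BJ)/def2-SVP to PBE0-D3(BJ)/def2-TZVP//B3LYP-D3(BJ)/def2-SVP, in electronic energy in the gas phase, raises the barrier, counted from the separated molecules, by 2.9 kcal/mol. And going from B3LYP-D3(BJ)/def2-SVP to ωB97X-D/6-311+G(d,p)//B3LYP-D3(BJ)/def2-SVP, in electronic energy in the gas phase, raises the barrier, counted from the separated molecules, by 4.7 kcal/mol.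

What remains is the medium. Going from the gas phase to a conductor-like polarizable continuum model of acetonitrile at B3LYP-D3(BJ)/def2-SVP, in electronic energy, raises the barrier, counted from the separated molecules, by 1.3 kcal/mol. With the second model, going from the gas phase to the SMD (solvation model based on density) continuum model of acetonitrile at B3LYP-D3(BJ)/def2-SVP, in electronic energy, raises the barrier, counted from the separated molecules, by 1.2 kcal/mol. Going from the gas phase to a conductor-like polarizable continuum model of toluene at B3LYP-D3(BJ)/def2-SVP, in electronic energy, moves the barrier, counted from the separated molecules, by 0.7 kcal/mol, which counts as about the same. The second model gives this: going from the gas phase to the SMD (solvation model based on density) continuum model of toluene at B3LYP-D3(BJ)/def2-SVP, in electronic energy, raises the barrier, counted from the separated molecules, by 1.5 kcal/mol.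

Where does the step lead? The step ends with a reaction energy of -45.3 kcal/mol in electronic energy between the minima at the two ends of the path at ωB97M-V/def2-TZVP//B3LYP-D3(BJ)/def2-SVP in the gas phase. It also has a reaction energy of -32.0 kcal/mol in electronic energy between the minima at the two ends of the path at B3LYP-D3(BJ)/def2-SVP in the gas phase. The calculation finds a reaction energy of -51.5 kcal/mol in electronic energy between the separate, relaxed molecules of the two sides at ωB97M-V/def2-TZVP//B3LYP-D3(BJ)/def2-SVP in the gas phase. The blind forecast of -47.0 kcal/mol for the reaction energy in electronic energy between the separate, relaxed molecules of the two sides at ωB97M-V/def2-TZVP//B3LYP-D3(BJ)/def2-SVP in the gas phase was 4.5 kcal/mol too high.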